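The structures as drawn are `[CH:8](=[CH:2]\C(=O)C)/[C@@H]1C(C)(C)C[C@@H](O)C=C1C.C1[CH:1]=[CH:5][CH:6]=[CH:4]1>>C1[C@H](O)CC(C)([C@@H]([C@@H:8]2[C@H:2]([C@H:1]3[CH:5]=[CH:6][C@@H:4]2C3)C(=O)C)C=1C)C`. Read left to right, the step is a Diels-Alder reaction. On the left, C2 and C8 are joined by the alkene double bond. C2 bears the acetyl group, and C8 bears a six-membered ring that carries a hydroxyl group, a ring double bond and two methyl groups on one ring carbon. The cyclopentadiene is a five-membered ring with the double bonds C4-C6 and C5-C1, joined by the single bond C6-C5, and a methylene carbon links C4 and C1. Two new bonds form, C8-C4 and C2-C1. C2-C8 becomes single, C4-C6 and C5-C1 drop to single bonds, and C6-C5 rises to a double bond. In the product the methylene carbon bridges C4 and C1.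

The forecaster saw the drawings, the bonds that change, the method and what was asked, but no number. It reasoned that the acetyl group should make C8 the more electrophilic end of the alkene, because the lowest empty orbital should have its largest coefficient there. The forecaster expected electron flow from the diene to favour C8-C4 over C2-C1. The substituent on C8 was thought to work against this bias. It should make the transition state less uneven than that of an unsubstituted enone. The forecaster guessed a length for each forming bond, with the bond at C8 clearly the shorter.

The forecaster reasoned from a simple enone with cyclopentadiene to reach the barrier. A substituent on the beta carbon should add to that barrier in two ways. It should stabilise the alkene through conjugation and alkyl donation, and it should lower the electrophilicity of the alkene, but the forecaster was mistaken about conjugation, since the ring is joined to C8 through a saturated carbon. The ring should also allow good dispersion contact between the partners, which would deepen the reference minimum. The forecaster judged these contributions together and settled on one value.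

Energies and structures come from a neural network potential, OrbMol v2. The potential aims to copy ωB97M-V with def2-TZVPD. Geometries and energies both carry a correction from a small network trained on like steps at the potential's target DFT level. Gas-phase electronic energy is meant, counted from the partners' complex. For this step the calculation finds a barrier of 23.1 kcal/mol. The blind guess of 21.0 kcal/mol for the barrier lies 2.1 kcal/mol under the calculated value. The energy balance of the step comes to a reaction energy of -18.0 kcal/mol from start to end of the path. The product has C8-C4 at 1.57 Å at the path's product end and a C2-C1 distance of 1.58 Å at the product end. A single conformer and arrangement of the partners was followed, and a lower one may exist.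

GFN2-xTB gave charges and Wiberg bond orders. At the saddle point the alkene shows a C2-C8 bond order of 1.44 in the transition state. The ring of the cyclopentadiene shows a C4-C6 bond order of 1.44, a C6-C5 bond order of 1.39 and a C5-C1 bond order of 1.50. The two new bonds show a C8-C4 bond order of 0.38 and a C2-C1 bond order of 0.24. The same structure has C8-C4 of length 2.11 Å at the saddle. The forecast of 2.13 Å for C8-C4 is 0.02 Å longer than the calculated value. The bond at C2 comes to a C2-C1 distance of 2.34 Å in the transition structure. The forecast of 2.36 Å for C2-C1 is 0.02 Å longer than the calculated value. The carbonyl group on the alkene lies under the diene (endo), and the other approach is not told here.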